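Methoxymethyl member: `Fc1ccc([C:2]#[N+:7][CH2-:9])cc1.COCC[C:8]#[CH:4]>>COCC[C:8]1=[CH:4][CH2:9][N:7]=[C:2]1c1ccc(F)cc1`. 3-furyl member: `Fc1ccc([C:2]#[N+:7][CH2-:9])cc1.c1cc(C[C:8]#[CH:4])co1>>Fc1ccc([C:2]2=[N:7][CH2:9][CH:4]=[C:8]2Cc2ccoc2)cc1`. The two reactions shown share their class: either one, taken from left to right as drawn, is a 1,3-dipolar cycloaddition of a nitrile ylide to an alkyne.

Common to the methoxymethyl member and the 3-furyl member: the left-hand side holds the same ylide, with a fluorophenyl ring on C2, C2 triple-bonded to N7, and N7 bound to the methylene carbon C9. The drawing puts a positive charge on N7 and a negative one on C9. The other molecule on the left is in each case a terminal alkyne: C8 is triple-bonded to C4, C4 bears a hydrogen, and C8 bears a methylene carbon. Each right-hand side is one neutral molecule. The new bonds are C2-C8 and C9-C4, the same two in both members, so C2, N7, C9, C4 and C8 make up a ring. That ring has five members. No bond is gone outright: C8-C4 is a triple bond on the left and a double bond on the right, and the carbon-nitrogen triple bond of the ylide is a double bond in the ring. The changed group stands on the methylene carbon attached to C8: a methoxymethyl group in the methoxymethyl member, a 3-furyl group in the 3-furyl member. On both sides of each reaction, that methylene lies between the group and C8, so the group is one atom removed from C8 and sits on no atom whose bonds change.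

Structures are not part of the comparison: reactants and products are those optimised at B3LYP-D3(BJ)/def2-SVP for both levels; either member's reaction energy is a difference between the separate, relaxed molecules of the two sides: right-hand side less left-hand side; only the level changes; the reaction energies stay electronic and in the gas phase; a difference of 1.0 kcal/mol or less is too close to call; above that, the lower reaction energy is the more negative or less positive one.

The reaction energies at M06-2X/def2-TZVP are -87.3 kcal/mol (the methoxymethyl member) and -89.5 kcal/mol (the 3-furyl member); the two differ by 2.2 kcal/mol, with the 3-furyl member the lower.

At ωB97M-V/def2-TZVP the reaction energy of the methoxymethyl member is -93.0 kcal/mol and that of the 3-furyl member -94.8 kcal/mol; the 3-furyl member's reaction energy is the lower of the two, by 1.8 kcal/mol.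

On paper, the 3-furyl member's reaction forwards and the methoxymethyl member's backwards add up to an exchange, whose energy is the 3-furyl member's reaction energy less the methoxymethyl member's.

Putting ωB97M-V/def2-TZVP in place of M06-2X/def2-TZVP shifts the methoxymethyl member's reaction energy by -5.7 kcal/mol and the 3-furyl member's by -5.3 kcal/mol: the difference goes from -2.2 kcal/mol to -1.8 kcal/mol, a change of 0.4 kcal/mol.

The count for this class covers 175 pairs built from 187 reactions: the median sizes are 4.8 kcal/mol for the shift of a reaction energy and 0.3 kcal/mol for the change of a difference; in eight pairs out of ten the change stays at 0.5 kcal/mol or less; 96 pairs can be ranked at M06-2X/def2-TZVP, and at ωB97M-V/def2-TZVP the ranking is unchanged in 85, reversed in none and lost, as too close, in 11; that count includes this pair.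

In the case of one more pair from this class, take the difference as it stands at M06-2X/def2-TZVP and use that value at ωB97M-V/def2-TZVP: eight pairs out of ten stay within 0.5 kcal/mol; in 85 of the 96 ranked pairs the lower member stays the same; single reaction energies are shifted at least twice as much, 4.8 kcal/mol against 0.3 kcal/mol in the median; the accuracy of either level is not what these counts test.

Held against that rule, this pair's difference changes by 0.4 kcal/mol, within the rule's 0.5 kcal/mol; and the 3-furyl member keeps the lower reaction energy from M06-2X/def2-TZVP to ωB97M-V/def2-TZVP.

How often such an estimate holds was counted on some computed cases of the class; for further cases it may hold less often.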